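Which bonds change in the step below, what barrier does it have in two kinds of calculation on one set of geometries, and what is to be allowed for on a next step of its class?

The groups on the reacting atoms can be read off the reaction as drawn, `C[C:9](=[O:3])[C:2](c1ccncc1)=[C:5]=[O:1].C[C:8](C(F)(F)F)=[O:4]>>C[C:9]1=[C:2](c2ccncc2)[C:5](=[O:1])[O:4][C@@:8](C)(C(F)(F)F)[O:3]1`. As drawn, from left to right, this step is a [4+2] cycloaddition of an alpha-oxoketene with a carbonyl compound to a 1,3-dioxin-4-one.

In the alpha-oxoketene `C[C:9](=[O:3])[C:2](c1ccncc1)=[C:5]=[O:1]`, C2 carries a pyridine ring, joined through the ring carbon opposite the ring nitrogen. C2 is double-bonded to the ketene carbon C5, which is double-bonded to O1. C2 is also singly bonded to C9, the carbon of an acetyl group: C9 carries a methyl group and is double-bonded to O3. The chain O3, C9, C2, C5 is the four-atom part of the cycloaddition.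

The carbonyl compound `C[C:8](C(F)(F)F)=[O:4]` is a trifluoromethyl ketone. Its C8 carries a methyl group and a trifluoromethyl group and is double-bonded to O4, and the pair C8 and O4 is the two-atom part.

Two bonds form: O3-C8 joins the acetyl oxygen to the ketone carbon, and C5-O4 joins the ketene carbon to the ketone oxygen. Nothing leaves, so every atom of both reactants stays in the product. O3-C9, C8-O4 and C2-C5 each drop to a single bond, and C9-C2 rises to a double bond.

The product `C[C:9]1=[C:2](c2ccncc2)[C:5](=[O:1])[O:4][C@@:8](C)(C(F)(F)F)[O:3]1` holds a new six-membered ring of C9, C2, C5, O4, C8 and O3. C8 now bears the ring oxygens O3 and O4 beside its methyl and trifluoromethyl groups, four different substituents, and it is drawn as a stereocentre. C5 is now a ring carbonyl carbon.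

Electronic energies in the gas phase, barriers from the complex of the two partners; both levels on geometries from B3LYP-D3(BJ)/def2-SVP. The two molecules first bind to a complex that lies 9.9 kcal/mol below them at B3LYP-D3(BJ)/def2-SVP; from the separated molecules the saddle point stands at 1.2 kcal/mol: the barriers here count from the complex, where the climb starts. The depth of the complex is no sharp number here: in a double-zeta basis close partners borrow each other's basis functions, and that lowers both the complex and the transition state by a few kcal/mol against the separated molecules. 11.1 kcal/mol at B3LYP-D3(BJ)/def2-SVP, 13.3 kcal/mol at ωB97M-V/def2-TZVP: this step's barrier moves by +2.2 kcal/mol between the two. Among the 248 steps of its class computed alike the median move is +3.2 kcal/mol; between +2.1 kcal/mol and +3.8 kcal/mol lie eight of ten: this step lies inside that span. What to allow for on a next step of this class computed alike: 1.1 kcal/mol around the barrier at B3LYP-D3(BJ)/def2-SVP with the class's median added, as in eight of ten or more of these steps. For this step the sum is 14.3 kcal/mol and the barrier at ωB97M-V/def2-TZVP 13.3 kcal/mol: 1.0 kcal/mol apart, within the allowance; without the median added the miss is 2.2 kcal/mol; this step is itself among the 248 steps counted.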